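The bonds to make and break can be read from the drawing: `CC(C)[C:2]([C-:7](C(F)(F)F)[N+:5](C)=[CH2:9])=[O:1]>>CC(C)[C:2]1=[C:7](C(F)(F)F)[N:5](C)[CH2:9][O:1]1`. As drawn, from left to right, this step is a ring closure of an acyl azomethine ylide to a 4-oxazoline. One bond forms, C9-O1, and no bond breaks outright. N5-C9 drops to a single bond, C2-O1 drops to a single bond, and C7-C2 rises to a double bond. On the left stands an open-chain molecule, neutral overall, with a formal plus charge on N5 and a formal minus charge on C7. N5 is double-bonded to C9, a methylene end, and also carries a methyl group and a single bond to C7. C7 carries a trifluoromethyl group and is joined to C2. C2 is a ketone carbon, double-bonded to O1 and bearing an isopropyl group. Along this chain, C2, C7 and N5 are the three atoms that link O1 to C9. On the right stands a neutral molecule with a five-membered ring holding one oxygen, one nitrogen and three carbons. In that ring, O1 is bonded to C2 and C9, and C9 is a methylene group between O1 and N5. Neither N5 nor C7 carries a formal charge on this side. One set of geometries, optimised at B3LYP-D3(BJ)/def2-SVP, serves both levels; each reaction energy is taken between the reactant and the product, each at its lowest located minimum; electronic energies in the gas phase are used throughout. The reaction energy of this step is -11.7 kcal/mol at B3LYP/def2-SVP, -10.9 kcal/mol at B3LYP-D3(BJ)/def2-SVP, a shift of +0.8 kcal/mol. Over 55 counted steps of this class, the shift has a median of +1.0 kcal/mol, eight of ten from +0.4 kcal/mol to +1.7 kcal/mol; among those counted, this step lies inside that span. For a further step of this class, its reaction energy at B3LYP/def2-SVP plus 1.0 kcal/mol stands for the one at B3LYP-D3(BJ)/def2-SVP, with a margin of 0.7 kcal/mol, as far as that span reaches from the median; such a margin covers the move from one level to the other and says nothing of the error left at the second; a margin of more than half the median (0.7 kcal/mol on 1.0 kcal/mol) leaves the sign of the shift settled in eight cases of ten and its size open between +0.4 kcal/mol and +1.7 kcal/mol: what carries over is which way, not how far. Applied to this step, the rule turns -11.7 kcal/mol into -10.7 kcal/mol (plus 1.0 kcal/mol), where B3LYP-D3(BJ)/def2-SVP gives -10.9 kcal/mol, 0.2 kcal/mol away, inside the margin; taken over unchanged, the value at B3LYP/def2-SVP would lie 0.8 kcal/mol from the one at B3LYP-D3(BJ)/def2-SVP.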